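Which barrier belongs to each of the four ways in which `C#[N+][O-]` can add across a carbon-carbon double bond of `COC(=O)C1=CC(=O)C=CC1=O`, and how do the four transition states differ?

On path 1, drawn as `[CH:2]#[N+:9][O-:1].COC(=O)[C:8]1=[CH:3]C(=O)C=CC1=O>>COC(=O)[C@:8]12C(=O)C=CC(=O)[C@H:3]1[O:1][N:9]=[CH:2]2`, C2-C8 and O1-C3 form, C8-C3 drops to a single bond and C2-N9 drops to a double bond. The ester group stands on C8, and C3 carries a hydrogen. Path 2, drawn as `[CH:2]#[N+:9][O-:1].COC(=O)[C:8]1=[CH:3]C(=O)C=CC1=O>>COC(=O)[C@:8]12C(=O)C=CC(=O)[C@H:3]1[CH:2]=[N:9][O:1]2`, uses the same double bond with the ends of the small partner exchanged: C2-C3 and O1-C8 form, and O1 is now bonded to the carbon that bears the ester group.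

The ring has a second carbon-carbon double bond, with no ester group on either of its carbons. Path 3, drawn as `[CH:2]#[N+:9][O-:1].COC(=O)C1=CC(=O)[CH:6]=[CH:5]C1=O>>COC(=O)C1=CC(=O)[C@@H:6]2[CH:2]=[N:9][O:1][C@@H:5]2C1=O`, forms C2-C6 and O1-C5, and C6-C5 drops to a single bond and C2-N9 to a double bond. Path 4, drawn as `[CH:2]#[N+:9][O-:1].COC(=O)C1=CC(=O)[CH:6]=[CH:5]C1=O>>COC(=O)C1=CC(=O)[C@@H:6]2[O:1][N:9]=[CH:2][C@@H:5]2C1=O`, exchanges the ends on that bond: C2-C5 and O1-C6 form, and C5-C6 drops to a single bond and C2-N9 to a double bond. The double bond next to the ester group stays as drawn in the products of these two paths. On each of the four paths, the reacting atoms form a ring of five atoms at the transition state.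

Two questions are open at this fork. Which double bond reacts? And which end of the small partner goes to which carbon?

The transition states come next, and the bond orders are of Wiberg's kind, in the IAO basis, at B3LYP-D3(BJ)/def2-SVP. How far has each new bond come on path 1? C2-C8 has made 32% of its change in bond order at the transition state of path 1, and O1-C3 has made 28% of its change in bond order. And on path 2, with the ends exchanged? C2-C3 has made 36% of its change in bond order at the transition state of path 2, and O1-C8 has made 19% of its change in bond order. What does the second double bond show on path 3? C2-C6 has made 33% of its change in bond order at the transition state of path 3, and O1-C5 has made 24% of its change in bond order. And on path 4? C2-C5 has made 34% of its change in bond order at the transition state of path 4, and O1-C6 has made 24% of its change in bond order.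

Now the energies, all four paths starting from the same two molecules. What follows is electronic energy at ωB97M-V/def2-TZVP on geometries from B3LYP-D3(BJ)/def2-SVP in the gas phase, with each barrier counted from the separated molecules, wherever nothing else is named. How high does each transition state stand? In rising order of the barrier in electronic energy above the separated molecules at ωB97M-V/def2-TZVP//B3LYP-D3(BJ)/def2-SVP in the gas phase: path 2, 9.0 kcal/mol; path 1, 10.2 kcal/mol, and path 4, 10.4 kcal/mol, and path 3, 10.6 kcal/mol, about the same. The two orientations on the ester-bearing double bond can now be set side by side: the barrier in electronic energy above the separated molecules at ωB97M-V/def2-TZVP//B3LYP-D3(BJ)/def2-SVP in the gas phase of path 2 lies 1.2 kcal/mol below that of path 1, and path 2 is favoured over path 1, of the paths computed. Against the second double bond, the barrier in electronic energy above the separated molecules at ωB97M-V/def2-TZVP//B3LYP-D3(BJ)/def2-SVP in the gas phase of path 2 lies 1.6 kcal/mol below that of path 3. For its other orientation, the barrier in electronic energy above the separated molecules at ωB97M-V/def2-TZVP//B3LYP-D3(BJ)/def2-SVP in the gas phase of path 4 lies 1.4 kcal/mol above that of path 2. The series as a whole spans a range of 1.6 kcal/mol between the lowest and the highest value of the barrier in electronic energy above the separated molecules at ωB97M-V/def2-TZVP//B3LYP-D3(BJ)/def2-SVP in the gas phase in the series.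

What sets these transition states apart? Where do they stand along the path? The transition state is early in all four paths. Taking the two forming bonds as a pair, on average the two forming bonds stand at 27% of their change in bond order at the transition state of path 2, and on average the two forming bonds stand at 30% of their change in bond order at the transition state of path 1. For the second double bond, on average the two forming bonds stand at 29% of their change in bond order at the transition state of path 3, and on average the two forming bonds stand at 29% of their change in bond order at the transition state of path 4. How evenly do the two bonds grow? On path 2, C2-C3 is further along than O1-C8 at the transition state of path 2. Across the series, in rising order of the synchronicity at the transition state: path 2, 0.69; path 4, 0.82, and path 3, 0.83, about the same; path 1, 0.92.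

In every product, a new five-membered ring shares the reacted bond with the six-membered ring. What does each product come to? A reaction energy of -42.2 kcal/mol in electronic energy between the separate, relaxed molecules of the two sides at ωB97M-V/def2-TZVP//B3LYP-D3(BJ)/def2-SVP in the gas phase on path 1 belongs to `COC(=O)[C@@]12C=NO[C@@H]1C(=O)C=CC2=O`. A reaction energy of -43.0 kcal/mol in electronic energy between the separate, relaxed molecules of the two sides at ωB97M-V/def2-TZVP//B3LYP-D3(BJ)/def2-SVP in the gas phase on path 2 belongs to `COC(=O)[C@@]12ON=C[C@@H]1C(=O)C=CC2=O`. A reaction energy of -41.8 kcal/mol in electronic energy between the separate, relaxed molecules of the two sides at ωB97M-V/def2-TZVP//B3LYP-D3(BJ)/def2-SVP in the gas phase on path 3 belongs to `COC(=O)C1=CC(=O)[C@@H]2C=NO[C@@H]2C1=O`. A reaction energy of -41.3 kcal/mol in electronic energy between the separate, relaxed molecules of the two sides at ωB97M-V/def2-TZVP//B3LYP-D3(BJ)/def2-SVP in the gas phase on path 4 belongs to `COC(=O)C1=CC(=O)[C@@H]2ON=C[C@@H]2C1=O`.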